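`CO/[CH:1]=[CH:3]/[CH:8]=[CH:9]/C.FC(F)C[CH:6]=[O:7]`

I start with what both reactions share. Both use the aldehyde `O=CCC(F)F`. Both use a chain of four carbons, C1, C3, C8 and C9, with a methyl group on C9. I write out the methoxy case in full: `CO/[CH:1]=[CH:3]/[CH:8]=[CH:9]/C.FC(F)C[CH:6]=[O:7]>>CO[C@@H:1]1[CH:3]=[CH:8][C@H:9](C)[O:7][C@H:6]1CC(F)F`. Two bonds form, C1-C6 and C9-O7. C1-C3 and C8-C9 drop to single bonds. C3-C8 rises to a double bond. C6-O7 drops to a single bond. The product holds a ring of six atoms, closed through O7.

Now the one change. It is the group on C1. The methoxy member has its oxygen directly on C1: `C/[CH:9]=[CH:8]/[CH:3]=[CH:1]/OC`. The methoxymethyl member has a methylene between that oxygen and C1: `C/[CH:9]=[CH:8]/[CH:3]=[CH:1]/COC`. C1 is an atom that takes on a new bond. I place the change right on a reacting atom.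

That gives me three open questions. What happens to the barrier? What happens at C1-C6, the bond on the carbon that carries the group? What happens at C9-O7, at the other end of the chain?

I need energies for the barrier. Here the level is ωB97M-V/def2-TZVP//B3LYP-D3(BJ)/def2-SVP in the gas phase, energies are told in electronic energy and a barrier is measured from the separated molecules, save where something else is named. For this swap on C1, going from the methoxy member to the methoxymethyl member lowers the barrier in electronic energy above the separated molecules at ωB97M-V/def2-TZVP//B3LYP-D3(BJ)/def2-SVP in the gas phase by 1.6 kcal/mol, from 24.2 kcal/mol to 22.6 kcal/mol.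

Now each saddle point. In the methoxy member, the reacting atoms form a ring of six atoms, exo. In the methoxymethyl member, they form a ring of six atoms, exo. I take C1-C6 now, then C9-O7, and I ask how far each has come. The bond orders are of Wiberg's kind, in the IAO basis, at B3LYP-D3(BJ)/def2-SVP. Setting the members side by side, the two members are about the same in the mean share of their change in bond order that the two forming bonds have made, the share of its change in bond order that C1-C6 has made, the share of its change in bond order that C9-O7 has made and the synchronicity, all at the transition state.

Where does the saddle point sit on the path? The transition state is central in both members.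

Next, I go to the end of the step. Each product keeps its group on C1, inside the new ring, with C3-C8 as the ring's double bond. For the two products, the reaction energy in electronic energy between the separate, relaxed molecules of the two sides at ωB97M-V/def2-TZVP//B3LYP-D3(BJ)/def2-SVP in the gas phase for the methoxymethyl member, -29.0 kcal/mol, is lower than that for the methoxy member, -25.1 kcal/mol.

I turn to the barriers at the level of the geometries. The barrier in electronic energy above the separated molecules at B3LYP-D3(BJ)/def2-SVP in the gas phase for the methoxy member, 17.3 kcal/mol, is higher than that for the methoxymethyl member, 14.4 kcal/mol.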